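A: Take the bonds in `COc1cccc([N+:3]([CH-:6][CH:8]=[CH2:2])=[CH2:7])c1>>COc1cccc([N:3]2[CH:6]=[CH:8][CH2:2][CH2:7]2)c1`. C7-C2 is the one new bond, and no pair of bonded atoms is parted.

B: What happens to the rest of the skeleton?

A: N3-C7 drops to a single bond. C8-C2 drops to a single bond. C6-C8 rises to a double bond.

A: As drawn, from left to right, this step is a 1,5-electrocyclisation of a C-vinyl azomethine ylide.

B: Which atoms does the new bond join?

A: C7 hangs on N3, and C2 is the outer end of the vinyl group on C6. The chain runs C7, N3, C6, C8, C2, so the new bond joins its two termini.

B: What sits on those atoms?

A: N3 carries the formal plus charge and the aryl ring, whose methoxy group stands meta to the nitrogen. C6 carries the formal minus charge and one hydrogen. C7 and C2 are both methylene ends, each with two hydrogens and no substituent.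

B: And the product?

A: It holds a five-membered ring and no formal charges, with the aryl group on the ring nitrogen.

B: The two methylene ends look alike as drawn. Do they differ in charge, and does that charge shift on the way to the saddle point?

A: For the figures that come next, the bond orders are of Wiberg's kind, in the IAO basis and the charges are IAO charges, at B3LYP-D3(BJ)/def2-SVP. The reactant holds -0.33 e on C7 at the reactant end of the path and -0.36 e on C2. The saddle point holds -0.28 e on C7 at the transition state and -0.34 e on C2.

B: How far apart are the two ends at that point?

A: The optimised structure has C7-C2 measuring 2.49 Å, and the path closes with C7-C2 measuring 1.55 Å at the product end of the path.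

B: How far has the new bond come?

A: C7-C2 has made 31% of its change in bond order at the transition state, with a C7-C2 bond order of 0.44.

B: And the bonds that shift between single and double?

A: The same structure shows a C6-C8 bond order of 1.50, an N3-C7 bond order of 1.26 and a C8-C2 bond order of 1.46.

B: Where does that place the saddle point between reactant and product, and do the changes split into separate phases?

A: The saddle point is early, and along the path the bonds change in one stage.

B: How high is the climb?

A: On energies, what follows is electronic energy at ωB97M-V/def2-TZVP on geometries from B3LYP-D3(BJ)/def2-SVP in the gas phase wherever nothing else is named, with each barrier counted from the minimum at the reactant end of the path. The step costs an 8.2 kcal/mol barrier in electronic energy above the minimum at the reactant end of the path at ωB97M-V/def2-TZVP//B3LYP-D3(BJ)/def2-SVP in the gas phase.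

B: Where does it end?

A: It ends with a reaction energy of -48.5 kcal/mol in electronic energy between the minima at the two ends of the path at ωB97M-V/def2-TZVP//B3LYP-D3(BJ)/def2-SVP in the gas phase.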